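Two bonds have to be made in `N#CC[N:6]=[N+:3]=[N-:1].N#CC[C:7]1=[CH:2]CCCC1>>N#CC[N:6]1[N:3]=[N:1][C@:7]2(CC#N)CCCC[C@H:2]12`: N6-C2 and N1-C7. Nothing is broken outright in the drawing: C2-C7 drops to a single bond, and N6-N3 drops to a single bond. As drawn, from left to right, this step is a 1,3-dipolar cycloaddition of an azide to an alkene.

Which atoms meet? N6 carries a cyanomethyl group, and N1 is the open end of the azide. C7 carries the second cyanomethyl group and C2 carries a hydrogen; both stand in the six-membered carbon ring. N1 goes to C7 and N6 goes to C2, and the product links N6, N3, N1, C7 and C2 in a new ring fused to the carbon ring. At the saddle point the reacting atoms form a ring of five atoms.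

Where do the structures come from? The saddle point and the minima on both sides were optimised at B3LYP-D3(BJ)/def2-SVP, and every other level here is a single point on those geometries.

How high is the barrier, then, and what does each single point make of it? Unless something else is named, an energy here is an electronic energy at B3LYP-D3(BJ)/def2-SVP in the gas phase and a barrier is counted from the separated molecules. The calculation finds a barrier that comes to 13.1 kcal/mol above the separated molecules, in electronic energy at B3LYP-D3(BJ)/def2-SVP in the gas phase. Next in the series stands a barrier that comes to 22.9 kcal/mol above the separated molecules, in electronic energy at B3LYP/def2-SVP//B3LYP-D3(BJ)/def2-SVP in the gas phase. A change of both functional and basis set brings a barrier that comes to 17.7 kcal/mol above the separated molecules, in electronic energy at M06-2X/6-31G(d)//B3LYP-D3(BJ)/def2-SVP in the gas phase. The remaining single point brings a barrier that comes to 19.1 kcal/mol above the separated molecules, in electronic energy at M06-2X/6-311+G(d,p)//B3LYP-D3(BJ)/def2-SVP in the gas phase.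

What of the two ends of the path, the product against the separate reactants? For the whole step the calculation arrives at a reaction energy that comes to -30.5 kcal/mol between the separate, relaxed molecules of the two sides, in electronic energy at B3LYP-D3(BJ)/def2-SVP in the gas phase. Next in the series stands a reaction energy that comes to -20.5 kcal/mol between the separate, relaxed molecules of the two sides, in electronic energy at B3LYP/def2-SVP//B3LYP-D3(BJ)/def2-SVP in the gas phase. Then comes a reaction energy that comes to -37.6 kcal/mol between the separate, relaxed molecules of the two sides, in electronic energy at M06-2X/6-31G(d)//B3LYP-D3(BJ)/def2-SVP in the gas phase. The remaining single point brings a reaction energy that comes to -34.7 kcal/mol between the separate, relaxed molecules of the two sides, in electronic energy at M06-2X/6-311+G(d,p)//B3LYP-D3(BJ)/def2-SVP in the gas phase.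

How large is each difference in the barrier from the level of the geometry, taken in the same order? The series opens with the dispersion term: at B3LYP-D3(BJ)/def2-SVP, in electronic energy, the D3(BJ) dispersion term lowers the barrier, counted from the separated molecules, by 9.8 kcal/mol. For the next single point, with B3LYP-D3(BJ)/def2-SVP as the reference, M06-2X/6-31G(d)//B3LYP-D3(BJ)/def2-SVP gives a barrier, counted from the separated molecules, that is 4.6 kcal/mol higher, in electronic energy in the gas phase. And for the remaining one, with B3LYP-D3(BJ)/def2-SVP as the reference, M06-2X/6-311+G(d,p)//B3LYP-D3(BJ)/def2-SVP gives a barrier, counted from the separated molecules, that is 6.0 kcal/mol higher, in electronic energy in the gas phase.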